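Start with what sits on and next to the reacting atoms in this reaction: `C/C(C(F)F)=[C:2]1/[CH2:6][C:4](=O)[O:7]1>>CC(C(F)F)=[C:2]=[O:7].O=[C:4]=[CH2:6]`. As drawn, from left to right, this step is a [2+2] cycloreversion of a 4-alkylidene beta-lactone to two ketenes.

Which atoms make up the ring of the reactant? You can count them off the drawing: C2, C6, C4 and O7, four atoms in all. C2 is bonded to C6 and O7, and C4 is bonded to C6 and O7. What does each of them carry? C6 is a methylene carbon, with two hydrogens and no other group. C4 bears a carbonyl oxygen outside the ring, and with O7 it forms the ester linkage of the lactone. C2 bears no hydrogen: outside the ring it has a double bond to an unlabelled carbon, and that carbon carries a methyl group and a difluoromethyl group. The two fluorine atoms stand on the difluoromethyl carbon, two bonds away from C2, and neither is bonded to a reacting atom.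

Now, which bonds change? Two ring bonds break, C6-C2 and C4-O7, and these two share no atom. The remaining ring bonds stay in place: C6-C4 rises to a double bond, and O7-C2 rises to a double bond. What is new on the right-hand side? The ring is gone, and you now have two ketenes. In one, C2 holds O7 by a double bond and keeps its double bond to the carbon with the methyl and difluoromethyl groups. In the other, C4 keeps its carbonyl oxygen and holds C6 as a methylene end.

On geometries from B3LYP-D3(BJ)/def2-SVP throughout: electronic energies in the gas phase, with barriers from the reactant at its lowest located minimum. Between B3LYP/def2-SVP and B3LYP-D3(BJ)/def2-SVP this step's barrier moves by -1.3 kcal/mol: from 46.2 kcal/mol to 44.9 kcal/mol. Among the 54 steps of its class computed alike the median move is -1.3 kcal/mol; between -1.8 kcal/mol and -0.9 kcal/mol lie eight of ten: this step lies inside that span. The barrier at B3LYP/def2-SVP with the class's median added came within 0.5 kcal/mol of the barrier at B3LYP-D3(BJ)/def2-SVP in eight of ten or more of these steps: allow for as much on a next step of the class. For this step too the sum came within the allowance: 44.9 kcal/mol, 0.0 kcal/mol from its barrier at B3LYP-D3(BJ)/def2-SVP; with nothing added the two barriers lie 1.3 kcal/mol apart; this step is itself among the 54 steps counted.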